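In `C/[N:7]=[N+:8](/C)[O-:3]`, N7 bears a methyl group and is doubly bonded to N8, which bears the second methyl group and the oxygen O3; N8 carries a formal positive charge and O3 a formal negative one. In `COC(=O)[CH:5]=[CH2:6]`, C5 bears the ester group and C6 is a methylene end, with a double bond between the two carbons. Two bonds must form, N7-C5 and O3-C6. N7-N8 drops to a single bond, and so does C5-C6. The product `COC(=O)[C@@H:5]1[CH2:6][O:3][N:8](C)[N:7]1C` holds a ring of five atoms: C5, N7, N8, O3 and C6.

The transition state is endo, with the ester carbonyl group s-cis to the C5-C6 double bond, and at the saddle point the reacting atoms form a ring of five atoms. The saddle point and the minima on both sides were optimised at B3LYP-D3(BJ)/def2-SVP in the gas phase; every other level in this discussion is a single point on those geometries. How high is the barrier to this ring closure, what does the whole step release or cost, and how far do these two numbers differ from one level to another?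

In what comes, barriers are counted from the separated molecules; unless something else is named they are given in electronic energy, in the gas phase, at B3LYP-D3(BJ)/def2-SVP. The calculation finds a barrier in electronic energy above the separated molecules at B3LYP-D3(BJ)/def2-SVP in the gas phase that comes to 18.1 kcal/mol. For the whole step it has a reaction energy of -11.6 kcal/mol in electronic energy between the separate, relaxed molecules of the two sides at B3LYP-D3(BJ)/def2-SVP in the gas phase.

What happens at B3LYP/6-31G(d)? The single points begin with a barrier in electronic energy above the separated molecules at B3LYP/6-31G(d)//B3LYP-D3(BJ)/def2-SVP in the gas phase that comes to 25.4 kcal/mol. Beside that barrier stands a reaction energy of -5.3 kcal/mol in electronic energy between the separate, relaxed molecules of the two sides at B3LYP/6-31G(d)//B3LYP-D3(BJ)/def2-SVP in the gas phase. Set against B3LYP-D3(BJ)/def2-SVP, B3LYP/6-31G(d)//B3LYP-D3(BJ)/def2-SVP raises the barrier, counted from the separated molecules, by 7.3 kcal/mol, both in electronic energy in the gas phase.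

And at B3LYP-D3(BJ)/def2-TZVP, how high is the saddle point? Here the calculation has a barrier in electronic energy above the separated molecules at B3LYP-D3(BJ)/def2-TZVP//B3LYP-D3(BJ)/def2-SVP in the gas phase that comes to 23.7 kcal/mol. The step as a whole comes out with a reaction energy of -4.6 kcal/mol in electronic energy between the separate, relaxed molecules of the two sides at B3LYP-D3(BJ)/def2-TZVP//B3LYP-D3(BJ)/def2-SVP in the gas phase. Set against B3LYP-D3(BJ)/def2-SVP, B3LYP-D3(BJ)/def2-TZVP//B3LYP-D3(BJ)/def2-SVP raises the barrier, counted from the separated molecules, by 5.6 kcal/mol, both in electronic energy in the gas phase.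

Three further levels remain. What of M06-2X/6-311+G(d,p)? It gives a barrier in electronic energy above the separated molecules at M06-2X/6-311+G(d,p)//B3LYP-D3(BJ)/def2-SVP in the gas phase that comes to 21.4 kcal/mol. With it goes a reaction energy of -16.4 kcal/mol in electronic energy between the separate, relaxed molecules of the two sides at M06-2X/6-311+G(d,p)//B3LYP-D3(BJ)/def2-SVP in the gas phase. Set against B3LYP-D3(BJ)/def2-SVP, M06-2X/6-311+G(d,p)//B3LYP-D3(BJ)/def2-SVP raises the barrier, counted from the separated molecules, by 3.3 kcal/mol, both in electronic energy in the gas phase.

What of ωB97X-D/def2-TZVP? Its single point yields a barrier in electronic energy above the separated molecules at ωB97X-D/def2-TZVP//B3LYP-D3(BJ)/def2-SVP in the gas phase that comes to 26.2 kcal/mol. For the step it yields a reaction energy of -10.9 kcal/mol in electronic energy between the separate, relaxed molecules of the two sides at ωB97X-D/def2-TZVP//B3LYP-D3(BJ)/def2-SVP in the gas phase. Set against B3LYP-D3(BJ)/def2-SVP, ωB97X-D/def2-TZVP//B3LYP-D3(BJ)/def2-SVP raises the barrier, counted from the separated molecules, by 8.1 kcal/mol, both in electronic energy in the gas phase.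

And lastly, what of ωB97M-V/def2-TZVP? This single point comes to a barrier in electronic energy above the separated molecules at ωB97M-V/def2-TZVP//B3LYP-D3(BJ)/def2-SVP in the gas phase that comes to 23.6 kcal/mol. Alongside it stands a reaction energy of -14.6 kcal/mol in electronic energy between the separate, relaxed molecules of the two sides at ωB97M-V/def2-TZVP//B3LYP-D3(BJ)/def2-SVP in the gas phase. Set against B3LYP-D3(BJ)/def2-SVP, ωB97M-V/def2-TZVP//B3LYP-D3(BJ)/def2-SVP raises the barrier, counted from the separated molecules, by 5.5 kcal/mol, both in electronic energy in the gas phase.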